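`c1ccc([C:2]#[N+:5][CH2-:3])cc1.C1COC([C:9]#[CH:6])O1`

Look first at what sits on the reacting atoms. In the one partner, C2 carries a phenyl ring and has no hydrogen on it. It is tied to N5, which bears a formal plus charge, and N5 is tied to C3, a methylene end that bears a formal minus charge. In the other partner, C6 is the end of the alkyne and carries one hydrogen, and C9 carries the ring substituent through the carbon that stands between two oxygens. That substituent is a five-membered ring with two oxygens in it, and it comes through the step as drawn with its atoms untouched.

Drawn out, the step is `c1ccc([C:2]#[N+:5][CH2-:3])cc1.C1COC([C:9]#[CH:6])O1>>c1ccc([C:2]2=[N:5][CH2:3][CH:6]=[C:9]2C2OCCO2)cc1`. The step drawn here, read from left to right, is a 1,3-dipolar cycloaddition of a nitrile ylide to an alkyne.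

Reading the right-hand side, C2 is now joined to C9 and C3 is now joined to C6. So two bonds form, C2-C9 and C3-C6. The phenyl carbon meets the alkyne carbon that bears the substituent, and the methylene end meets the alkyne carbon that bears the hydrogen. C9-C6 and C2-N5 are each drawn triple on the left and double on the right. The product carries a five-membered ring with one nitrogen in it, and it is drawn with no formal charges. The phenyl ring and the oxygen ring sit on neighbouring atoms of that new ring.

For the numbers, what follows is electronic energy at B3LYP-D3(BJ)/def2-SVP in the gas phase wherever nothing else is named, with each barrier counted from the complex of the two partners. For the bonds, the charges are IAO charges and the bond orders are of Wiberg's kind, in the IAO basis.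

The atoms to watch are the two carbon pairs, C2 with C9 and C3 with C6: 3% into the stretch of the path in which the bonds change, the electronic energy at B3LYP-D3(BJ)/def2-SVP in the gas phase stands at 3.5 kcal/mol above the complex of the two partners; C2-C9 is 2.69 Å long (bond order 0.07), C3-C6 is 2.85 Å long (0.06).

Where does the transition state lie? The transition state comes at 29% of the stretch of the path in which the bonds change.

How high is it? The calculation gives a 6.3 kcal/mol barrier in electronic energy above the complex of the two partners at B3LYP-D3(BJ)/def2-SVP in the gas phase. Beside it stands a 7.8 kcal/mol barrier in electronic energy above the complex of the two partners at ωB97M-V/def2-TZVP//B3LYP-D3(BJ)/def2-SVP in the gas phase.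

How far have the two forming bonds come at that top? The two forming bonds have made 19% of their change in bond order at the transition state, on average: by that measure (under 40% early, over 60% late) it is early; where it lies on the way, in per cent of the stretch, is another measure.

The next point to read is again about C2-C9 and C3-C6, on the far side of the top. 50% into the stretch of the path in which the bonds change, the electronic energy at B3LYP-D3(BJ)/def2-SVP in the gas phase stands at 1.8 kcal/mol below the complex of the two partners; C2-C9 is 2.27 Å long (bond order 0.46), C3-C6 is 2.15 Å long (0.54).

At 50% of that stretch the path is not yet at its end: the energy there lies 89.1 kcal/mol above the minimum at the product end of the path. For the step as drawn, the calculation finds a reaction energy of -90.9 kcal/mol in electronic energy between the minima at the two ends of the path at B3LYP-D3(BJ)/def2-SVP in the gas phase.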